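Student: when somebody quotes the barrier of this rearrangement, which number do they mean?

Let us begin with the molecule, `N#CO[C@H:7]([CH:11]=[CH2:2])[O:5][c:8]1[cH:1][cH:3][cH:10][cH:13][cH:6]1`. C7 is a carbon with four different neighbours: a hydrogen, the oxygen of a cyanate group, the vinyl carbon C11, and the ether oxygen O5. O5 in turn sits on C8 of a phenyl ring, and C1 is the ring carbon next to C8. The vinyl group ends in the methylene carbon C2. Now look at the product, `N#CO/[CH:7]=[CH:11]/[CH2:2][C@H:1]1[C:8](=[O:5])[CH:6]=[CH:13][CH:10]=[CH:3]1`. C1-C2 forms, and O5-C7 breaks. C8-O5 rises to a double bond, giving a ketone, and C7-C11 rises to a double bond as well, while C11-C2 drops to a single bond. The ring keeps its six atoms but is now drawn as a cyclohexadienone, with C1 carrying a hydrogen and the new side chain. The saddle point that links the two has the boat shape.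

How high does this saddle point lie, and from where is the height counted? A convention is needed here: barriers are counted from the reactant at its lowest located minimum; unless something else is named they are given in electronic energy, in the gas phase, at ωB97M-V/def2-TZVP//B3LYP-D3(BJ)/def2-SVP. With that zero the computed result is a 48.3 kcal/mol barrier in electronic energy above the reactant at its lowest located minimum at ωB97M-V/def2-TZVP//B3LYP-D3(BJ)/def2-SVP in the gas phase.

Is there another starting point? Walking back along the path from the saddle point ends in a minimum of its own, and counting from there gives a 45.1 kcal/mol barrier in electronic energy above the minimum at the reactant end of the path at ωB97M-V/def2-TZVP//B3LYP-D3(BJ)/def2-SVP in the gas phase.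

What do other levels say of the same geometries? Side by side, keeping the structures of the saddle point and of the minima on both sides as B3LYP-D3(BJ)/def2-SVP gave them, the barrier in electronic energy above the reactant at its lowest located minimum in the gas phase is 39.8 kcal/mol at B3LYP-D3(BJ)/def2-SVP, 39.1 kcal/mol at B3LYP-D3(BJ)/6-31G(d), 48.6 kcal/mol at M06-2X/def2-TZVP, 43.0 kcal/mol at PBE0-D3(BJ)/def2-SVP and 48.3 kcal/mol at ωB97M-V/def2-TZVP. Against the level of the geometry itself, going from B3LYP-D3(BJ)/def2-SVP to B3LYP-D3(BJ)/6-31G(d)//B3LYP-D3(BJ)/def2-SVP, in electronic energy in the gas phase, moves the barrier, counted from the reactant at its lowest located minimum, by 0.7 kcal/mol, which counts as about the same. Next, going from B3LYP-D3(BJ)/def2-SVP to PBE0-D3(BJ)/def2-SVP//B3LYP-D3(BJ)/def2-SVP, in electronic energy in the gas phase, raises the barrier, counted from the reactant at its lowest located minimum, by 3.1 kcal/mol. And going from B3LYP-D3(BJ)/def2-SVP to M06-2X/def2-TZVP//B3LYP-D3(BJ)/def2-SVP, in electronic energy in the gas phase, raises the barrier, counted from the reactant at its lowest located minimum, by 8.8 kcal/mol.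

What does a surrounding medium do? For toluene, going from the gas phase to the SMD (solvation model based on density) continuum model of toluene at B3LYP-D3(BJ)/def2-SVP, in electronic energy, moves the barrier, counted from the reactant at its lowest located minimum, by 0.4 kcal/mol, which counts as about the same. For acetonitrile, going from the gas phase to the SMD (solvation model based on density) continuum model of acetonitrile at B3LYP-D3(BJ)/def2-SVP, in electronic energy, moves the barrier, counted from the reactant at its lowest located minimum, by 0.8 kcal/mol, which counts as about the same.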